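What does this step do at its reacting atoms, and how far along its path does its saddle point lie compared with other steps of its kind?

Let us start with what the drawing gives you, the groups on and next to the reacting atoms, in `CC(C)[C:6]([C:10](C)=[O:4])=[C:3]=[O:9].C[C:7](C(F)(F)F)=[O:1]>>CC(C)[C:6]1=[C:10](C)[O:4][C@@:7](C)(C(F)(F)F)[O:1][C:3]1=[O:9]`. In the left-hand molecule, C3 is the central carbon of the ketene unit: it is doubly bonded to O9 on one side and to C6 on the other, and it bears no other group. C6 carries two substituents, an isopropyl group and the acetyl carbon C10. C10 bears a methyl group and is doubly bonded to O4. The chain O4, C10, C6, C3 is the stretch of four atoms in this molecule that takes part. In the second molecule, C7 is the carbonyl carbon, doubly bonded to O1, and it bears a methyl group and a trifluoromethyl group.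

The step drawn here, read from left to right, is a [4+2] cycloaddition of an alpha-oxoketene with a carbonyl compound to a 1,3-dioxin-4-one.

Now follow the atoms across the arrow, one bond at a time. O4 of the acetyl group meets C7, and O4-C7 forms. O1 meets the ketene carbon, and C3-O1 forms. Those are the two bonds that form, and the drawing marks no bond as broken outright. The rest is a reshuffling of bond orders along the chain. C7-O1 drops to a single bond, and C7 ends with four single bonds: to O1, to O4, to the methyl group and to the trifluoromethyl group. O4-C10 drops to a single bond as well. C10-C6 rises to a double bond, and C6-C3 drops to a single bond. In the product, O9 is the carbonyl oxygen on C3. Read around the product, C6, C10, O4, C7, O1 and C3 make a ring of six atoms, with O1 and O4 both attached to C7. The isopropyl group is still on C6 and the methyl group still on C10, and C7 is drawn as a stereocentre with one definite configuration.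

At B3LYP-D3(BJ)/def2-SVP in the gas phase: electronic energies, counted from the complex of the two partners; a bond's progress is the share made of its change in Wiberg bond order between the path's two ends. The barrier comes to 7.0 kcal/mol, the reaction energy to -25.8 kcal/mol. The saddle point has O4-C7 at 2.03 Å (bond order 0.24) and C3-O1 at 2.08 Å (bond order 0.21). On the mean the two forming bonds have come 23% of their way at the saddle point; the 91 steps of its class computed alike show a median of 24%, eight of ten between 21% and 31%: this step lies inside that span. Of these steps the half with a reaction energy of -23.1 kcal/mol or under has its saddle points at a median of 23%, the other half at 27%: in this class the bonds have come less far at the saddle points of the more downhill steps; this step is of the more downhill half. Beside two other classes computed alike, from the most downhill on, each with its median reaction energy and the median of how far the bonds have come at its saddle points: 57 steps of the kind a 1,3-dipolar cycloaddition of an azomethine imine to an alkyne: -58.7 kcal/mol, 24%; this step's own class, 91 steps: -23.1 kcal/mol, 24%; 34 steps of the kind a [2,3]-sigmatropic rearrangement of a propargylic sulfenate to an allenyl sulfoxide: +4.2 kcal/mol, 50%. A next step of this step's class has 7 points to allow for around the class's median: eight of ten or more of its steps keep within that; less far the more downhill that next step is. At the more reliable ωB97M-V/def2-TZVP the median reaction energy for the [2,3]-sigmatropic rearrangement of a propargylic sulfenate to an allenyl sulfoxide would be about -4 kcal/mol in place of +4.2 kcal/mol, so over half of the steps counted for it are downhill, not uphill.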